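On the left of `C1COC([N+:6](=[CH2:10])[CH-:5]/[CH:8]=[CH:7]\[CH3:1])O1>>C1COC([N:6]([CH3:10])/[CH:5]=[CH:8]\[CH:7]=[CH2:1])O1`, C1 is the methyl carbon on C7 and holds H1, while C10 is a methylene end joined to N6 by a double bond. N6 also carries a five-membered ring with two oxygen atoms, attached through the ring carbon that stands between them.

As drawn, from left to right, this step is a [1,6] shift of hydrogen from a methyl group, cis to the dipole on the far carbon of the vinyl group, to the methylene end of a vinyl azomethine ylide, giving an N-methyl-1-aminodiene.

Which bonds to hydrogen are new on the product side, and which are gone? H1-C10 forms and H1-C1 breaks. C10, with two hydrogens on the left, carries three on the right as the methyl group on N6. C1 keeps two hydrogens and is the terminal carbon of the diene.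

What happens to the bonds between those two carbons? N6-C10 drops to a single bond. C1-C7 rises to a double bond, C7-C8 drops to a single bond, and C8-C5 rises to a double bond.

Where do the formal charges stand? The reactant has a positive charge on N6 and a negative charge on C5, and is neutral overall. The product has no formal charges.

How are the double bonds along the chain drawn? In the reactant, C7-C8 is drawn cis, with C1 and C5 on the same side. In the product, C8-C5 is drawn cis, with N6 and C7 on the same side.

Throughout this class one molecule becomes another; for both reaction energies the reactant side's energy is taken off the product side's: a difference between the reactant and the product, each at its lowest located minimum; energies, geometries and harmonic frequencies alike come from B3LYP-D3(BJ)/def2-SVP, gas phase. The correction of this step is +1.3 kcal/mol: its reaction energy is -25.0 kcal/mol in electronic energy and -23.7 kcal/mol with zero-point energy. With the count of molecules unchanged no vibration is won from free motion or lost to it; each vibration holds zero-point energy even at absolute zero, and the correction comes from how stiff the vibrations are on either side. Class aside, over 17,607 computed steps in which one molecule becomes another, none larger than 26 non-hydrogen atoms, the median of the corrections is 0.0 kcal/mol and four in five fall between -0.9 kcal/mol and +1.9 kcal/mol; so the rule by the count of molecules reads, for a step of no known class: its electronic reaction energy unchanged, with 1.9 kcal/mol as the margin. For the 127 steps counted in this class alone the correction has a median of +1.0 kcal/mol and spans +0.6 kcal/mol to +1.6 kcal/mol in four cases of five; this step's own correction lies inside that range. To estimate the reaction energy with zero-point energy of a further step of this class, add 1.0 kcal/mol to its electronic reaction energy and allow a margin of 0.6 kcal/mol (how far that range reaches from its median: at least four in five of the counted steps stay within that margin); neither margin says how accurate a reaction energy is at this level: each measures the spread of the correction; 0.6 kcal/mol on a median correction of 1.0 kcal/mol: more than half: what the class adds for a further step is the direction of the correction more than a number. This step by the count of molecules: -25.0 kcal/mol unchanged, against -23.7 kcal/mol from the calculation, a gap of 1.3 kcal/mol, inside the count's margin of 1.9 kcal/mol. The class's rule yields -25.0 kcal/mol plus 1.0 kcal/mol, that is -24.0 kcal/mol, and leaves 0.3 kcal/mol to the computed -23.7 kcal/mol: inside the class's margin of 0.6 kcal/mol; the nearer estimate is the class's.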